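Question: which bonds change in the step `CC(C)C[C:9](=[CH2:4])[N-:2][N+:7]#[C:8]C>>CC(C)C[C:9]1=[N:2][N:7]=[C:8](C)[CH2:4]1`, and how do its two sides relate?

As drawn, from left to right, this step is a 1,5-electrocyclisation of an N-vinyl nitrile imine.

The reacting carbon C8 carries a methyl group and is joined by a triple bond to N7, which bears the formal positive charge. N2, the neighbouring nitrogen, bears the formal negative charge and is bonded to C9. C9 carries an isobutyl group and is joined by a double bond to C4, a terminal methylene carbon. The reactant is an open chain through C4, C9, N2, N7 and C8, with C4 and C8 at its two ends.

The product is a neutral molecule with a five-membered ring of three carbons and two adjacent nitrogens; the ring holds two carbon-nitrogen double bonds, with a methylene carbon between their carbon ends. The one new bond on the product side is C8-C4, which closes the ring. No pair of atoms loses its link altogether; what is gone is one bond from each of two multiple bonds. C9-C4 drops to a single bond. C8-N7, a triple bond in the reactant, is a double bond in the product. N2-C9 rises to a double bond.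

In this class one molecule becomes another; a single level serves throughout, B3LYP-D3(BJ)/def2-SVP in the gas phase, for geometries and harmonic frequencies too; for both reaction energies the reactant side's energy is taken off the product side's: a difference between the reactant and the product, each at its lowest located minimum; each species counts as an ideal gas at 1 atm, 298.15 K. In electronic energy the reaction energy is -39.5 kcal/mol, in free energy -36.5 kcal/mol: this step's correction comes to +3.0 kcal/mol. The correction splits into +0.6 kcal/mol from zero-point energy and thermal enthalpy and +2.4 kcal/mol from the entropy term. For the 14,077 computed steps of whatever class in which one molecule becomes another, the largest with 26 non-hydrogen atoms, the median of the corrections is 0.0 kcal/mol and four in five fall between -1.7 kcal/mol and +2.8 kcal/mol; a step of an unknown class can go by its electronic reaction energy alone, give or take 2.8 kcal/mol. For the 133 steps counted in this class alone the correction has a median of +3.5 kcal/mol and spans +2.4 kcal/mol to +4.0 kcal/mol in four cases of five; the step told here stands inside that range. With the class known, add 3.5 kcal/mol to a further step's electronic reaction energy to get the one in free energy, with a margin of 1.1 kcal/mol, that range's farthest reach from its median; neither margin says how accurate a reaction energy is at this level: each measures the spread of the correction. Here the rule by the count of molecules leaves -39.5 kcal/mol as it stands, and the calculation gives -36.5 kcal/mol: a gap of 3.0 kcal/mol, outside that rule's margin of 2.8 kcal/mol. By the class's rule the estimate is -39.5 kcal/mol plus 3.5 kcal/mol, or -36.0 kcal/mol: a gap of 0.5 kcal/mol to the computed -36.5 kcal/mol, inside that rule's margin of 1.1 kcal/mol; the nearer estimate is the class's. B3LYP-D3(BJ)/def2-SVP puts this step's electronic reaction energy too high: on the same geometries ωB97M-V/def2-TZVP gives -50.6 kcal/mol.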